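Every bond stays in place across this step, and the molecule that leaves it is drawn exactly as the one that enters. Only the orientation of a ring about a single bond alters. The first case is `c1c(ccc(C(Nc2s[c:7]([C:3]#C)[c:2]([n:4]2)-[c:5]2[c:8](ccc([cH:6]2)C)C)=O)c1)S(=O)(=O)N1CCCCC1`, compound P, in which a five-membered ring holding sulfur and nitrogen is joined through C2-C5 to a benzene ring. The second is `[c:11]1([Cl:15])[c:14]([cH:17]c(C)cc1)-[n:9]1[c:13](c(C(Nc2ccc(cc2)SC#N)=O)n[n:10]1)[CH3:16]`, compound Q, in which a five-membered ring holding three nitrogen atoms is joined through N9-C14 to a benzene ring. The step, each time, is a biaryl-type turn through the plane. What is alike is the junction: a five-membered ring meets a six-membered ring across a single bond, and each ring presents two flanking atoms to the other. Both benzene rings also carry a methyl group on the carbon next to the flank atom, C6 in compound P and C17 in compound Q. What differs is the axis itself, which joins carbon to carbon in compound P and nitrogen to carbon in compound Q. Both energies and geometries are those of a neural network potential, OrbMol v2. Away from the axis, each five-membered ring carries an amide leading to a further benzene ring. In compound P the amide nitrogen stands on the five-membered ring, and the far benzene ring bears a sulfonyl group attached to a piperidine. In compound Q the amide carbonyl carbon stands on the five-membered ring, and the far benzene ring bears a thiocyanate.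

Around C2-C5 of compound P, N4 is bare, C7 bears an alkyne carbon, C6 bears a hydrogen and C8 bears a methyl group. In the flat form of compound P C7 lines up with C6, and N4 with C8. The alkyne runs straight out from the ring, with C3 as its inner carbon. On the edge where C7 of compound P faces C6, the closest contact at the transition state is C3···H6 at 2.23 Å. The angle between the two ring planes of compound P reads 0° in the transition state, against about 50° before the turn and about 50° after the turn.

Compound Q repeats the arrangement with other occupants. Next to the axis of compound Q, N10 is bare, C13 bears a methyl group, C17 bears a hydrogen and C11 bears a chlorine. In the flat form of compound Q C13 lines up with C17, and N10 with C11. In both drawings, then, the bare nitrogen travels past the substituted benzene flank. The twist of one ring against the other of compound Q reads 0° at the saddle point, against about 75° before the turn and about 75° after the turn. At the transition state the torsion angle C13-N9-C14-C11 of compound Q comes to 180°. At the transition state, where C13 of compound Q meets C17, H16···H17 is down to 2.02 Å. At the saddle point, where N10 of compound Q meets C11, N10···Cl15 is down to 2.82 Å. The angle N9-C14-C17 of compound Q is 119° before the turn, 118° in the transition structure and 119° after the turn. Before the turn N9-C14 of compound Q is 1.42 Å, at the transition state 1.44 Å, after the turn 1.42 Å. The potential stands in for ωB97M-V in def2-TZVPD. With the geometries in hand, the energies follow.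

Gas-phase electronic energy is meant, measured from the starting form. The calculation returns a climb of 4.2 kcal/mol to the saddle point for compound P and a climb of 12.5 kcal/mol to the saddle point for compound Q. One starting conformer of each molecule was followed. End minus start of compound P comes to 0.2 kcal/mol, and the two count as level. End minus start of compound Q comes to 0.1 kcal/mol, and the two count as level. Each molecule has a single located transition state here, and others may exist. Set side by side, the two climbs can now be read against the drawings of the junctions. Compound P passes over a barrier 8.3 kcal/mol lower than that of compound Q. The axis atoms, the flanking groups and the distant substituents all vary from one drawing to the other. These are different molecules, so a gap in barrier need not come from the axis alone.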